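`Cl[B:8](Cl)[CH2:9]/[CH:1]=[CH:6]/Oc1ccccc1>>Cl[B:8](Cl)[C@@H:6](Oc1ccccc1)[CH:1]=[CH2:9]`

`N#CC/[CH:6]=[CH:1]/[CH2:9][B:8](Cl)Cl>>N#CC[C@H:6]([CH:1]=[CH2:9])[B:8](Cl)Cl`

The two reactions drawn here belong to one class: read from left to right, each is a 1,3-borotropic shift of an allylboron compound.

What stays the same in both reactions is the reacting frame. A boron atom, B8, bearing two chlorine atoms is bonded to the methylene carbon C9; C9 is bonded to C1, and C1 is joined by a double bond, drawn trans, to C6, which carries one hydrogen. In both reactions the B8-C6 bond forms and the B8-C9 bond breaks, while C9-C1 rises to a double bond and C1-C6 drops to a single bond. Boron passes from one end of the three-carbon chain to the other, and its two chlorine atoms stay on it. The one group that is changed stands directly on C6, the atom that takes up the new bond to boron. In the phenoxy member this group is a phenyl ring bound through oxygen, so an oxygen atom is attached to C6. In the cyanomethyl member it is a methylene carbon bearing a cyano group, so a carbon atom is attached to C6. Each product has a terminal double bond between C9 and C1, with C1 attached to C6, and C6 holds B8, one hydrogen and the varied group as a stereocentre.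

Every barrier below is an electronic energy at B3LYP-D3(BJ)/def2-SVP; two barriers that lie 1.0 kcal/mol or less apart count as too close to call; both media use one set of geometries, optimised in the gas phase; for either member a barrier is the height above the reactant at its lowest located minimum. For the phenoxy member the barrier in the gas phase is 27.1 kcal/mol, for the cyanomethyl member it is 24.7 kcal/mol, a gap of 2.4 kcal/mol with the cyanomethyl member as the lower. In a conductor-like polarizable continuum model of acetonitrile, the phenoxy member has a barrier of 24.3 kcal/mol and the cyanomethyl member one of 22.1 kcal/mol; the cyanomethyl member's is the lower by 2.2 kcal/mol. With the change of medium the phenoxy member's barrier moves by -2.8 kcal/mol and the cyanomethyl member's by -2.6 kcal/mol; with its sign, as the cyanomethyl member's barrier less the phenoxy member's, the gap reads -2.4 kcal/mol and then -2.2 kcal/mol: a move of 0.2 kcal/mol. For the 130 pairs counted in this class, which 95 reactions make up, a gap moves by 0.3 kcal/mol in the median where a barrier moves by 2.6 kcal/mol (sizes alone), and by 0.5 kcal/mol or less in eight pairs of ten; 88 of the pairs have a gap that is called in the gas phase: in the conductor-like model of acetonitrile the order is kept in 82 of these, turned round in none and too close to call in 6; this pair is one of those counted. As for a further pair of this class, take the gap in the gas phase as the estimate of the gap in the conductor-like model of acetonitrile, usually to within 0.5 kcal/mol; a barrier by itself moves by 2.6 kcal/mol in the median, at least twice as far as a gap (0.3 kcal/mol); how true the continuum model is lies outside these numbers. With 0.2 kcal/mol, the move of this pair's gap lies within the allowance of 0.5 kcal/mol; the cyanomethyl member has the lower barrier in the gas phase and in the conductor-like model of acetonitrile alike: the order holds.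

How often such an estimate holds was counted on some computed cases of the class; for further cases it may hold less often.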